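In `COc1ccc([C:4]2=[CH:9][C@@H:2](C)[C:3](=O)[O:1][CH2:6]2)cc1>>COc1ccc([C:4](/[CH:9]=[CH:2]/C)=[CH2:6])cc1.O=[C:3]=[O:1]` two ring bonds have to break, C2-C3 and C6-O1. The other changes run along bonds already in place. C2-C9 rises to a double bond. C4-C6 rises to a double bond. O1-C3 rises to a double bond. C9-C4 drops to a single bond.

The ring as drawn has six atoms. Reading round it, C4 carries the methoxyphenyl group and is double-bonded to C9, C9 is joined to C2, C2 carries the methyl group and a drawn stereocentre, C3 carries the carbonyl oxygen and joins O1, and O1 joins the methylene carbon C6, itself bonded to C4. On the right of the arrow, C3 leaves with O1 and the carbonyl oxygen as one small molecule. What stays behind is an open chain of four carbons, C6, C4, C9 and C2, with the methoxyphenyl group still on C4, the methyl group still on C2 and the stereocentre gone.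

The step drawn here, read from left to right, is a retro-hetero-Diels-Alder loss of carbon dioxide from a 3,6-dihydro-2-pyranone to a diene.

How high is the saddle point between these two ends? From what point is that height counted? How far does the figure move with the method used for the energy, and with a solvent model around the molecule?

What follows is electronic energy at ωB97M-V/def2-TZVP on geometries from B3LYP-D3(BJ)/def2-SVP in the gas phase wherever nothing else is named, with each barrier counted from the reactant at its lowest located minimum. Counted that way, the molecule faces a 44.9 kcal/mol barrier in electronic energy above the reactant at its lowest located minimum at ωB97M-V/def2-TZVP//B3LYP-D3(BJ)/def2-SVP in the gas phase.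

One molecule goes in here. The minimum at the reactant end of the path is a starting point of its own, and from it the climb comes to a 44.9 kcal/mol barrier in electronic energy above the minimum at the reactant end of the path at ωB97M-V/def2-TZVP//B3LYP-D3(BJ)/def2-SVP in the gas phase.

Now the structures stay put and only the method for the energy changes. Keeping the structures of the saddle point and of the minima on both sides as B3LYP-D3(BJ)/def2-SVP gave them, the barrier in electronic energy above the reactant at its lowest located minimum in the gas phase is 39.5 kcal/mol at B3LYP-D3(BJ)/def2-SVP, 45.4 kcal/mol at M06-2X/6-311+G(d,p), 48.0 kcal/mol at M06-2X/6-31G(d), 42.9 kcal/mol at ωB97X-D/6-311+G(d,p) and 44.9 kcal/mol at ωB97M-V/def2-TZVP. Measured against the geometry's own method, going from B3LYP-D3(BJ)/def2-SVP to M06-2X/6-311+G(d,p)//B3LYP-D3(BJ)/def2-SVP, in electronic energy in the gas phase, raises the barrier, counted from the reactant at its lowest located minimum, by 5.9 kcal/mol. Keeping the same reference, going from B3LYP-D3(BJ)/def2-SVP to M06-2X/6-31G(d)//B3LYP-D3(BJ)/def2-SVP, in electronic energy in the gas phase, raises the barrier, counted from the reactant at its lowest located minimum, by 8.5 kcal/mol. The remaining comparison is that going from B3LYP-D3(BJ)/def2-SVP to ωB97X-D/6-311+G(d,p)//B3LYP-D3(BJ)/def2-SVP, in electronic energy in the gas phase, raises the barrier, counted from the reactant at its lowest located minimum, by 3.4 kcal/mol.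

Last come two solvents, each under two continuum models. With the first solvent, going from the gas phase to a conductor-like polarizable continuum model of acetonitrile at B3LYP-D3(BJ)/def2-SVP, in electronic energy, lowers the barrier, counted from the reactant at its lowest located minimum, by 1.5 kcal/mol. With a second model for that solvent, going from the gas phase to the SMD (solvation model based on density) continuum model of acetonitrile at B3LYP-D3(BJ)/def2-SVP, in electronic energy, moves the barrier, counted from the reactant at its lowest located minimum, by 0.9 kcal/mol, which counts as about the same. Turning to the other solvent, going from the gas phase to a conductor-like polarizable continuum model of toluene at B3LYP-D3(BJ)/def2-SVP, in electronic energy, moves the barrier, counted from the reactant at its lowest located minimum, by 0.8 kcal/mol, which counts as about the same. With its second model, going from the gas phase to the SMD (solvation model based on density) continuum model of toluene at B3LYP-D3(BJ)/def2-SVP, in electronic energy, moves the barrier, counted from the reactant at its lowest located minimum, by 0.3 kcal/mol, which counts as about the same.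

At the end of the path stand the diene `C=C(/C=C/C)c1ccc(OC)cc1` and carbon dioxide. The calculation finds a -1.5 kcal/mol reaction energy in electronic energy between the minima at the two ends of the path at B3LYP-D3(BJ)/def2-SVP in the gas phase. The step ends with a -1.0 kcal/mol reaction energy in electronic energy between the minima at the two ends of the path at ωB97M-V/def2-TZVP//B3LYP-D3(BJ)/def2-SVP in the gas phase.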